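The bonds that have to be made and broken can be read from the drawing: `N#C[C:7]1=[C:3](C#N)[C@:6]2(c3cccc(F)c3)[CH:11]=[CH:5][C@H:8]1[CH2:2][CH2:1]2>>N#C[c:7]1[c:3](C#N)[c:6](-c2cccc(F)c2)[cH:11][cH:5][cH:8]1.[CH2:2]=[CH2:1]`. As drawn, from left to right, this step is a retro-Diels-Alder loss of an alkene from a bicyclooctadiene to an arene. C6-C1 and C8-C2 are the two bonds that break, and no two atoms that stand apart in the reactant end up newly joined. The reactant is a bicycle of eight carbons, with C6 and C8 as its bridgeheads and three two-carbon bridges running between them. One bridge holds the C3-C7 double bond, a second holds the C5-C11 double bond, and the third is the saturated C1-C2 link, made of two methylene groups. C6 carries no hydrogen: besides its three ring bonds to C1, C3 and C11, it bears a fluorophenyl group with the fluorine meta to the point of attachment. C8 bears one hydrogen and is bonded to C2, C5 and C7. C3 and C7 each carry a cyano group, and C3 is the one next to C6. C5 and C11 each bear one hydrogen. The C1-C2 link leaves as ethylene, and C2-C1 rises to a double bond. The six carbons left behind, C6, C3, C7, C8, C5 and C11, make up the new benzene ring of the product, which bears the fluorophenyl group on C6, cyano groups on C3 and C7, and hydrogens on C8, C5 and C11. Geometries from B3LYP-D3(BJ)/def2-SVP; on them electronic energies in the gas phase, barriers from the reactant at its lowest located minimum. This step's barrier reads 31.9 kcal/mol at M06-2X/def2-TZVP and 35.3 kcal/mol at ωB97M-V/def2-TZVP, a move by +3.4 kcal/mol. Among the 112 steps of its class computed alike the median move is +3.2 kcal/mol; between +2.9 kcal/mol and +3.5 kcal/mol lie eight of ten: this step lies inside that span. For a next step of this class computed alike: add the class's median to the barrier at M06-2X/def2-TZVP and allow for 0.3 kcal/mol: in eight of ten or more of these steps the sum lay that near the barrier at ωB97M-V/def2-TZVP. This step's own sum, 35.1 kcal/mol, misses its barrier at ωB97M-V/def2-TZVP by 0.2 kcal/mol: within the allowance; with nothing added the two barriers lie 3.4 kcal/mol apart; this step is one of the 112 steps counted.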